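`c1ccc(O/[CH:8]=[CH:7]/[CH2:1][O:6][C:5]#[N:2])cc1`

A phenoxy group stands on C8 and a cyanate group, bound through O6, stands on C1: `c1ccc(O/[CH:8]=[CH:7]/[CH2:1][O:6][C:5]#[N:2])cc1>>c1ccc(O[C@H:8]([N:2]=[C:5]=[O:6])[CH:7]=[CH2:1])cc1`.

The step drawn here, read from left to right, is a [3,3]-sigmatropic rearrangement of an allylic cyanate or thiocyanate to an isocyanate or isothiocyanate.

What is the molecule on the left? It is a chain of three carbons with a double bond between C7 and C8. C8 bears one hydrogen and the phenoxy oxygen, C7 bears one hydrogen, and C1 is a methylene carbon. The cyanate group runs from O6 through C5 to N2, with N2 as its terminal atom and a triple bond between C5 and N2.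

What is the molecule on the right? It is an isocyanate: N2 now binds the carbon chain, and O6 is the terminal atom of the group. C8 bears four different partners, namely hydrogen, the phenoxy oxygen, N2 and C7, and it is drawn as a stereocentre of one configuration. C7 and C1 make up a vinyl group on C8, with C1 as its methylene end.

Which bonds are new, and which are gone? N2-C8 forms, and O6-C1 breaks. In the chain, C7-C8 drops to a single bond and C1-C7 rises to a double bond. In the cyanate unit, C5-O6 rises to a double bond, and N2-C5 is drawn double on the product side.

Only the level of the energy changes: the geometries are those of B3LYP-D3(BJ)/def2-SVP; all energies are electronic energies in the gas phase; a reaction energy is the difference between the reactant and the product, each at its lowest located minimum.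

This step's reaction energy reads -27.0 kcal/mol at B3LYP-D3(BJ)/def2-SVP and -24.8 kcal/mol at ωB97M-V/def2-TZVP; that is a shift of +2.2 kcal/mol.

For this class (378 counted steps), the shift has its median at +5.6 kcal/mol; +2.3 kcal/mol to +8.8 kcal/mol holds eight of ten; this step is among those counted and lies under that span.

For a further step in this class, the reaction energy at ωB97M-V/def2-TZVP is estimated as the one at B3LYP-D3(BJ)/def2-SVP plus 5.6 kcal/mol, give or take 3.3 kcal/mol, that span's farthest reach from its median; what the margin covers is the shift's spread among the counted steps, not the error of either level.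

Worked on this step, -27.0 kcal/mol plus 5.6 kcal/mol makes -21.4 kcal/mol; the calculation at ωB97M-V/def2-TZVP has -24.8 kcal/mol, 3.4 kcal/mol away, outside the margin.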